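Look at the two reactants as drawn before anything else. The first is `C[C:2](C)([OH:3])[N:1](N)[NH2:5]`, the second `C[C:2](C)([OH:3])[NH:1][NH2:5]`. In both, C2 carries two methyl groups, the hydroxyl oxygen O3 and the nitrogen N1, and N1 carries the terminal amino nitrogen N5. What has to happen? Compare with the products, `C[C:2](C)([NH2:5])[N:1](N)[OH:3]` and `C[C:2](C)([NH2:5])[NH:1][OH:3]`. The hydroxyl group and the amino group have changed places: C2-O3 breaks, N1-N5 breaks, C2-N5 forms, N1-O3 forms. The four reacting atoms make a ring of four atoms at the transition state.

Where is the one change? It sits directly on N1, an atom that gives up one bond and receives another. In the amino member N1 bears a second amino group as a spectator, and in the hydrogen member it bears a hydrogen.

What would you say from the structures alone? The forecaster reasoned that lone pairs on neighbouring nitrogens repel each other, and that this would weaken the nitrogen-nitrogen bond and raise the reactant of the amino member. It also thought that the same lone pair would repel the bridging oxygen and nitrogen at the transition state. The forecaster judged the weakening to outweigh that repulsion, so it expected the amino member to have the lower barrier. It expected a small gap, since the bonds at carbon should be untouched by the change.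

One convention before any energy: unless something else is named, an energy here is an electronic energy at B3LYP-D3/TZVP in the gas phase, and a barrier is counted from the reactant as the data set optimised it on its own. The energies are the RGD1 data set's own, at B3LYP-D3/TZVP; the set assigned each saddle point to its reaction with a trained classifier and reports no path followed from any of them at a DFT level; bond orders and charges are ours, at B3LYP-D3(BJ)/def2-SVP on the data set's geometries. On which member has which barrier, the blind forecast that the amino member would have the lower barrier holds: the barrier in electronic energy at B3LYP-D3/TZVP in the gas phase (above the reactant as the data set optimised it on its own) for the hydrogen member, 83.9 kcal/mol, is higher than that for the amino member, 74.7 kcal/mol. As for the size of the gap: the blind forecast of 3.0 kcal/mol for the gap by which the amino member would lie below the other, both barriers taken in electronic energy at B3LYP-D3/TZVP in the gas phase (above the reactant as the data set optimised it on its own), came out 6.2 kcal/mol too small. Set side by side, the barrier in electronic energy at B3LYP-D3/TZVP in the gas phase (above the reactant as the data set optimised it on its own) of the amino member lies 9.2 kcal/mol below that of the hydrogen member.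

Now turn to the two saddle points, one bond at a time. A word on terms: by bond order is meant the Wiberg bond order in the IAO basis, at B3LYP-D3(BJ)/def2-SVP on the data set's geometries. The varied group stands on N1. The bond to ask about at once is N1-N5. In bond order, the share of its change in bond order that N1-N5 has made at the transition state of the hydrogen member, 33%, is smaller than that at the transition state of the amino member, 64%. In length, N1-N5 at the transition state of the amino member, 2.08 Å, is longer than that bond at the transition state of the hydrogen member, 1.68 Å. The other bond at N1 is N1-O3, and here the share of its change in bond order that N1-O3 has made at the transition state of the amino member, 12%, is smaller than that at the transition state of the hydrogen member, 20%.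

What about the bonds at carbon? For the breaking one, the share of its change in bond order that C2-O3 has made at the transition state of the amino member, 70%, is smaller than that at the transition state of the hydrogen member, 83%, and C2-O3 at the transition state of the amino member, 2.06 Å, is shorter than that bond at the transition state of the hydrogen member, 2.22 Å. For the forming one, the share of its change in bond order that C2-N5 has made at the transition state of the amino member, 37%, is smaller than that at the transition state of the hydrogen member, 56%.

Within each member you can also rank some bonds. In one, at the transition state of the amino member, N1-N5 is further along than C2-N5. In the other, at the transition state of the hydrogen member, C2-O3 is further along than N1-N5. On the position of the saddle point, the transition state is central in both members. The products differ as well: the reaction energy in electronic energy at B3LYP-D3/TZVP in the gas phase (between the molecules of the two sides, each as the data set optimised it on its own) for the hydrogen member, 12.9 kcal/mol, is higher than that for the amino member, 7.0 kcal/mol.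

Does the C2-N5 distance at the transition state go along with the barrier?

In this pair the lower barrier in electronic energy at B3LYP-D3/TZVP in the gas phase goes with the longer C2-N5 distance at the transition state.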